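Student: What does it do to the barrier of this four-centre fragmentation if one hydrogen on the nitrogen is swapped for an amino group?

Tutor: Read the drawn structures before anything else. The hydrogen member is `C=[CH:3][O:4][C:9](=C)[NH2:1]`. N1 is bonded to C9, and C9 also carries a terminal methylene group and O4. O4 is bonded to the vinyl carbon C3. On the product side, `C=[C:9]=[O:4]` and `C=[CH:3][NH2:1]`, N1 is bonded to C3. Three bonds must change as drawn: N1-C3 forms, C3-O4 breaks, and C9-N1 breaks. The reacting atoms N1, C9, O4 and C3 make a ring of four atoms at the transition state. The amino member, `C=[CH:3][O:4][C:9](=C)[NH:1]N`, differs in one group on N1, an atom that gains one bond and gives up another. The ketene product is common to both members.

From the structures alone, the forecaster reasoned that the neighbouring lone pairs of the two nitrogen atoms would repel one another. It reasoned that this should make the lone pair on N1 a readier nucleophile toward C3. The same repulsion was expected to weaken the bond from N1 to C9 in the reactant, so that its partial rupture should cost less. The forecaster thought that the amino group would also pull some electron density from N1, and it reasoned that this should dampen the effect without cancelling it.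

Now the energies, with their convention in front: barriers are counted from the reactant as the data set optimised it on its own; unless something else is named they are given in electronic energy, in the gas phase, at B3LYP-D3/TZVP. The energies are the RGD1 data set's own, at B3LYP-D3/TZVP; the set assigned each saddle point to its reaction with a trained classifier and reports no path followed from any of them at a DFT level; bond orders and charges are ours, at B3LYP-D3(BJ)/def2-SVP on the data set's geometries. The calculation gives the effect of the swap directly: the barrier in electronic energy at B3LYP-D3/TZVP in the gas phase (above the reactant as the data set optimised it on its own) of the amino member lies 2.2 kcal/mol below that of the hydrogen member. On which member has which barrier: the blind forecast that the amino member would have the lower barrier holds: the barrier in electronic energy at B3LYP-D3/TZVP in the gas phase (above the reactant as the data set optimised it on its own) for the hydrogen member, 56.6 kcal/mol, is higher than that for the amino member, 54.4 kcal/mol. On the size of the gap: the blind forecast of 2.0 kcal/mol for the gap by which the amino member would lie below the other, both barriers taken in electronic energy at B3LYP-D3/TZVP in the gas phase (above the reactant as the data set optimised it on its own), came out 0.2 kcal/mol too small, which counts as a hit.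

Next, set the two saddle points side by side. A word on the measure: by bond order is meant the Wiberg bond order in the IAO basis, at B3LYP-D3(BJ)/def2-SVP on the data set's geometries. The changed group stands on N1. The bond to ask about next is N1-C3, where the share of its change in bond order that N1-C3 has made at the transition state of the hydrogen member, 51%, and that at the transition state of the amino member, 51%, are about the same. For the other bond at N1, the calculation gives that the share of its change in bond order that C9-N1 has made at the transition state of the hydrogen member, 19%, and the share of its change in bond order that N1-C9 has made at the transition state of the amino member, 19%, are about the same. For the bond that does not touch N1, the share of its change in bond order that C3-O4 has made at the transition state of the hydrogen member, 49%, and that at the transition state of the amino member, 48%, are about the same.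

Within each saddle point the bonds can be compared with one another. In the hydrogen member, N1-C3 is further along than C9-N1 at the transition state of the hydrogen member, and at the transition state of the hydrogen member, C9-N1 is less advanced than C3-O4. In the amino member, at the transition state of the amino member, N1-C3 is further along than N1-C9, and N1-C3 and C3-O4 are about equally far along at the transition state of the amino member.

On the average over the three bonds, the mean share of their change in bond order that the three forming and breaking bonds have made at the transition state of the hydrogen member, 40%, and that at the transition state of the amino member, 39%, are about the same, and the transition state is early in both members. On how evenly the bonds change, the synchronicity at the transition state of the hydrogen member, 0.74, and that at the transition state of the amino member, 0.74, are about the same. What remains is the product side, where the calculation gives that the reaction energy in electronic energy at B3LYP-D3/TZVP in the gas phase (between the molecules of the two sides, each as the data set optimised it on its own) for the hydrogen member, 5.7 kcal/mol, and that for the amino member, 5.4 kcal/mol, are about the same.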